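The forecaster's first thought was that this ring should fall apart in one concerted but markedly uneven step. I look at the drawing myself and commit to what it shows. `C[C@H:1]1[CH2:2][N:6](C)[C:7]1=O` is a four-membered ring. Its ring atoms run C1, C2, N6, C7 and back to C1. C1 bears a methyl group and N6 bears another. C7 is the carbonyl carbon, joined to N6 as in an amide. C2 is a bare methylene carbon. The fragments at the far end are `[CH2:2]=[CH:1]C` and `C[N:6]=[C:7]=O`. So C1-C7 and C2-N6 must break, while C1-C2 and N6-C7 end up as double bonds.

Which of the two should give way more readily? The forecaster reasoned that C1-C7 would be the cheaper one to stretch. It argued that the methyl group on C1 would stabilise radical or carbanionic character on that carbon, but it was mistaken about the carbanion, which a methyl group tends to destabilise. It thought that the lone pair of N6 would relieve the electron deficiency at the acyl carbon C7. The forecaster judged C2-N6 the harder one to break because positive or radical character on C2 would have nothing to stabilise it. It expected C1-C7 to be well stretched at the transition state and C2-N6 to be only moderately extended.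

Next comes the place of the transition state along the path. The forecaster assumed that the reaction would be only modestly endothermic. It reasoned that both breaking bonds would stand roughly midway between their reactant and dissociated lengths. The forecaster concluded that the transition state would be central.

That leaves the height of the climb. The forecaster reasoned that the ring bonds would have to weaken before the new pi bonds were in place. It argued that orbital symmetry would offer no help on a planar four-center path. It expected the methyl group on C1 and the amide-type nitrogen to lower the cost somewhat.

I write those expectations down and turn to the calculation, one item at a time. The optimised saddle point carries a single imaginary frequency of 495i cm-1.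

I take C1-C7 next. The ring starts with a C1-C7 distance of 1.55 Å at the reactant end of the path, and the saddle point has a C1-C7 distance of 1.79 Å at the transition state. The forecast of 2.20 Å for C1-C7 came out 0.41 Å too long.

Now C2-N6. This bond opens from a C2-N6 distance of 1.46 Å at the reactant end of the path to a C2-N6 distance of 2.31 Å at the transition state. The forecast of 1.95 Å for C2-N6 came out 0.36 Å too short.

Distances alone leave me short of a measure of bonding, so I add one. Bond orders are Wiberg bond orders in the IAO basis and charges are IAO charges, at B3LYP-D3(BJ)/def2-SVP. The breaking pair shows a C1-C7 bond order of 0.54 at the transition state and a C2-N6 bond order of 0.25. The other pair of ring bonds shows a C1-C2 bond order of 1.32 and an N6-C7 bond order of 1.47.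

I put the breaking pair on a common scale. C1-C7 stands at 41% of its change in bond order, and C2-N6 stands at 75% of its change in bond order. C2-N6 is further along than C1-C7 at the transition state. The motion across the saddle point is a separate matter, and I check it as well. Of the stretching of the two breaking bonds in the imaginary mode, C1-C7 makes up 79%.

The nitrogen deserves one look of its own. N6 carries -0.19 e on N6 at the reactant end of the path, and then -0.40 e on N6 at the transition state.

Where does all this place the saddle point along the path? On average the two breaking bonds stand at 58% of their change in bond order. The blind forecast that the transition state would be central holds: the transition state is central.

One question remains: how high is the climb? Barriers are counted from the minimum at the reactant end of the path; unless something else is named they are given in electronic energy, in the gas phase, at ωB97M-V/def2-TZVP//B3LYP-D3(BJ)/def2-SVP. For this ring opening the calculation gives a barrier in electronic energy above the minimum at the reactant end of the path at ωB97M-V/def2-TZVP//B3LYP-D3(BJ)/def2-SVP in the gas phase that comes to 59.3 kcal/mol. The blind forecast of 48.0 kcal/mol for the barrier in electronic energy above the minimum at the reactant end of the path at ωB97M-V/def2-TZVP//B3LYP-D3(BJ)/def2-SVP in the gas phase came out 11.3 kcal/mol too low.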